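Question: how high is the barrier of the step below at each level of theory, and how far does each value lie from the value at the level of the geometry?

In `FC(F)[CH2:9][OH:7]`, C9 carries the hydroxyl oxygen O7 and the hydrogen H9, H7 sits on O7, and the neighbour of C9 is a carbon bearing two fluorines. In `COC(=O)CC[C:2](C)=[O:4]`, C2 is a ketone carbon with the carbonyl oxygen O4, a methyl group and a chain of two methylene groups that ends in a methyl ester. The ester group stands apart from the reacting atoms.

The reaction as drawn is `FC(F)[CH2:9][OH:7].COC(=O)CC[C:2](C)=[O:4]>>FC(F)[CH:9]=[O:7].COC(=O)CC[C@H:2](C)[OH:4]`. The step drawn here, read from left to right, is an uncatalysed transfer of two hydrogens from an alcohol to a carbonyl group.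

Reading the two sides against each other, H9 leaves C9 and H7 leaves O7, while H9 arrives on C2 and H7 arrives on O4. So H9-C9 and O7-H7 break, and H9-C2 and H7-O4 form. C9-O7 rises to a double bond, which gives the aldehyde `O=CC(F)F`. C2-O4 drops to a single bond, which gives the alcohol `COC(=O)CC[C@H](C)O`.

The saddle point and the minima on both sides were optimised at B3LYP-D3(BJ)/def2-SVP in the gas phase. Every other level here is a single point on those structures. Two questions are open: how high is the barrier at each level, and what is the reaction energy at each?

Unless the sentence names something else, read every energy as electronic energy at B3LYP-D3(BJ)/def2-SVP in the gas phase and every barrier as measured from the separated molecules. For the level of the geometry, the calculation finds a 26.4 kcal/mol barrier at B3LYP-D3(BJ)/def2-SVP in the gas phase, in electronic energy, above the separated molecules. The first single point, with the basis set changed, yields a 29.4 kcal/mol barrier at B3LYP-D3(BJ)/6-31G(d)//B3LYP-D3(BJ)/def2-SVP in the gas phase, in electronic energy, above the separated molecules. The second keeps that basis set under another name of functional and arrives at a 33.2 kcal/mol barrier at M06-2X/6-31G(d)//B3LYP-D3(BJ)/def2-SVP in the gas phase, in electronic energy, above the separated molecules. The third goes back to the original basis set with a third functional name, and it comes out with a 30.4 kcal/mol barrier at ωB97X-D/def2-SVP//B3LYP-D3(BJ)/def2-SVP in the gas phase, in electronic energy, above the separated molecules.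

Now the reaction energies, in the same sequence. The level of the geometry has a reaction energy of 11.3 kcal/mol at B3LYP-D3(BJ)/def2-SVP in the gas phase, in electronic energy, between the separate, relaxed molecules of the two sides. The first single point yields a reaction energy of 11.5 kcal/mol at B3LYP-D3(BJ)/6-31G(d)//B3LYP-D3(BJ)/def2-SVP in the gas phase, in electronic energy, between the separate, relaxed molecules of the two sides. The second arrives at a reaction energy of 11.7 kcal/mol at M06-2X/6-31G(d)//B3LYP-D3(BJ)/def2-SVP in the gas phase, in electronic energy, between the separate, relaxed molecules of the two sides. The third comes out with a reaction energy of 11.6 kcal/mol at ωB97X-D/def2-SVP//B3LYP-D3(BJ)/def2-SVP in the gas phase, in electronic energy, between the separate, relaxed molecules of the two sides.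

How far does each barrier lie from the value at the level of the geometry? Taking the single points in the same sequence, going from B3LYP-D3(BJ)/def2-SVP to B3LYP-D3(BJ)/6-31G(d)//B3LYP-D3(BJ)/def2-SVP, in electronic energy in the gas phase, raises the barrier, counted from the separated molecules, by 3.0 kcal/mol. For the second single point, going from B3LYP-D3(BJ)/def2-SVP to M06-2X/6-31G(d)//B3LYP-D3(BJ)/def2-SVP, in electronic energy in the gas phase, raises the barrier, counted from the separated molecules, by 6.8 kcal/mol. For the third, going from B3LYP-D3(BJ)/def2-SVP to ωB97X-D/def2-SVP//B3LYP-D3(BJ)/def2-SVP, in electronic energy in the gas phase, raises the barrier, counted from the separated molecules, by 4.0 kcal/mol.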